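`Fc1c(F)c(F)c([C@H:8]2[CH2:9][CH:5]=[N:7]2)c(F)c1F>>Fc1c(F)c(F)c(/[CH:8]=[N:7]/[CH:5]=[CH2:9])c(F)c1F`

`Fc1ccc([C@@H:8]2[CH2:9][CH:5]=[N:7]2)cc1>>Fc1ccc(/[CH:8]=[N:7]/[CH:5]=[CH2:9])cc1`

Read from left to right, both reactions drawn here are of one class: each is a four-electron ring opening of a 1-azetine.

The pentafluorophenyl member and the 4-fluorophenyl member share one four-membered ring, built from C8, C9, C5 and N7. In this ring, C5 and N7 are joined by a double bond, and C9 is a methylene carbon between C5 and C8. C8 carries one hydrogen and the aryl group, and its single bond to N7 closes the ring. Each reactant is thus a cyclic imine with a stereocentre at C8. In both reactions C9-C8 breaks and the ring opens; no new bond forms between atoms that were previously unconnected. N7-C8 rises to a double bond, C9-C5 rises to a double bond, and C5-N7 drops to a single bond. The one group that differs is the aryl group, which is bonded directly to C8, one end of the breaking bond. In the pentafluorophenyl member, fluorine occupies all five free positions of the benzene ring. In the 4-fluorophenyl member, one fluorine stands para to C8 and the other four positions hold hydrogen. Each product is an open chain with the atom sequence C8, N7, C5, C9: an imine whose nitrogen bears a vinyl group, with the aryl group and a hydrogen on C8 and a terminal methylene at C9. The drawing places the aryl group and C5 on opposite sides of the C8-N7 double bond.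

For either member a barrier is the height above the reactant at its lowest located minimum; each structure is the one optimised at B3LYP-D3(BJ)/def2-SVP, whatever the level of its energy; every barrier below is an electronic energy in the gas phase; gaps of 1.0 kcal/mol or less are left uncalled.

For the pentafluorophenyl member the barrier at B3LYP/def2-SVP is 28.2 kcal/mol, for the 4-fluorophenyl member it is 25.3 kcal/mol; the 4-fluorophenyl member's is the lower by 2.9 kcal/mol.

The pentafluorophenyl member's barrier stands at 28.5 kcal/mol and the 4-fluorophenyl member's at 25.5 kcal/mol at B3LYP-D3(BJ)/def2-SVP: the 4-fluorophenyl member has the lower barrier, by 3.0 kcal/mol.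

Set against B3LYP/def2-SVP, B3LYP-D3(BJ)/def2-SVP moves the pentafluorophenyl member's barrier by +0.3 kcal/mol and the 4-fluorophenyl member's by +0.2 kcal/mol; the 4-fluorophenyl member's barrier less the pentafluorophenyl member's makes a gap of -2.9 kcal/mol before the change and of -3.0 kcal/mol after, a move of 0.1 kcal/mol.

Over 399 counted pairs, made of 336 reactions of this class, by size, the median move is 0.3 kcal/mol for a barrier and 0.2 kcal/mol for a gap, and eight gaps of ten move by 0.8 kcal/mol or less; the order that is called at B3LYP/def2-SVP, in 266 pairs, stands at B3LYP-D3(BJ)/def2-SVP in 254, is turned round in none and is too close to call in 12; this pair is among those counted.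

When a further pair of the class is taken up, the gap at B3LYP-D3(BJ)/def2-SVP is estimated as the gap at B3LYP/def2-SVP, plus or minus 0.8 kcal/mol in eight cases of ten; a barrier by itself moves by 0.3 kcal/mol in the median, more than a gap (0.2 kcal/mol) but less than twice as far; none of these numbers says how accurate either level is.

This pair's own move of the gap, 0.1 kcal/mol, lies within the 0.8 kcal/mol that covers eight cases of ten; and the order stands: the lower barrier is the 4-fluorophenyl member's at B3LYP/def2-SVP and at B3LYP-D3(BJ)/def2-SVP.

How often such an estimate holds was counted on some computed cases of the class; for further cases it may hold less often.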